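Let us put the two starting structures on the board: `C[CH2:5][CH:3]([N+](=O)[O-])[OH:4]` and `C[c:2]1[n:8][o:13][cH:11][cH:6]1`. The first reaction starts from an open chain of three carbons. One end of the chain is a methyl group, next to it comes the methylene carbon C5, and then comes C3. C3 carries four things: the bond to C5, one hydrogen, a nitro group and the hydroxyl oxygen O4. O4 in turn holds H4. The nitro group is drawn with a formal plus on its nitrogen and a formal minus on one of its oxygens, and the molecule as a whole is neutral. We call it the nitro alcohol.

The second reaction starts from a ring. It is a methyl isoxazole, a ring of five atoms drawn with aromatic bonds. Going round we meet C2, N8, O13, C11 and C6, and C6 is joined to C2 again. C2 bears the methyl group, C11 and C6 bear one hydrogen each, and N8 and O13 are direct neighbours and bear none. We see no formal charge anywhere on this starting ring.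

Now the whole of the first reaction: `C[CH2:5][CH:3]([N+](=O)[O-])[OH:4]>>C[CH3:5].O=[N+]([O-])[CH:3]=[O:4]`. We read the changes off the two sides. H4-O4 breaks, and C5-H4 forms: the hydroxyl hydrogen ends on the methylene carbon. C5-C3 breaks, which parts the chain between its ethyl end and the carbon with the heteroatoms. C3-O4 rises to a double bond. What is there at the end is ethane, `C[CH3:5]`, in which C5 now has three hydrogens, and `O=[N+]([O-])[CH:3]=[O:4]`, where C3 is an aldehyde carbon that still carries its own hydrogen and the nitro group. The nitro group and the methyl group go through untouched on the drawing. The atoms that take part are H4, O4, C3 and C5, and in the calculation the reacting atoms form a ring of four atoms at the saddle point.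

Then the whole of the second reaction: `C[c:2]1[n:8][o:13][cH:11][cH:6]1>>C[C:2]#[N+:8][O-:13].[CH:11]#[CH:6]`. C2-C6 breaks and O13-C11 breaks. These are the two ring bonds tying the pair C11 and C6 to the other three ring atoms. With them gone the ring is open at two places, and two fragments are left. C11 and C6 leave as ethyne, `[CH:11]#[CH:6]`, drawn with a triple bond between them and one hydrogen on each. C2, N8 and O13 stay in one chain, `C[C:2]#[N+:8][O-:13]`, a nitrile oxide: the methyl group on C2, a triple bond drawn from C2 to N8, a formal plus on N8 and a formal minus on O13. Every pair of atoms bonded at the end was already bonded at the start, and every hydrogen stays on the carbon where it began. All five ring atoms take part, and the reacting atoms form a ring of five atoms at the saddle point.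

Where are the two alike, reading the drawings alone? Each starting molecule is neutral, each has a methyl group, and each has nitrogen bonded to oxygen. In each, two bonds break, and each ends with a hydrocarbon of two carbons beside a fragment holding the nitrogen and the oxygen. Where do they part? One starts as a chain and the other as a ring. In the chain one bond forms, and in the ring none does. The chain has its formal charges on the nitro group from start to end, while the ring shows formal charges at the end alone, on the nitrile oxide. The hydrocarbon is ethane in one case and ethyne in the other. Put side by side, in the first reaction a hydrogen is among the atoms whose bonds form or break, in the second reaction none is; both start from one molecule and end as more than one.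

The level is ωB97M-V/def2-TZVP on geometries from B3LYP-D3(BJ)/def2-SVP in the gas phase throughout; each barrier is counted from the minimum at the reactant end of the path. Zero-point and thermal terms come from a frequency calculation at B3LYP-D3(BJ)/def2-SVP, at 298.15 K. The first reaction's barrier in kcal/mol: electronic energy 95.1; with zero-point energy 89.4; enthalpy 89.5; free energy (harmonic, 1 atm) 89.0; free energy (low modes after Grimme, 1 M) 89.2. The second reaction's barrier in kcal/mol: electronic energy 99.5; with zero-point energy 94.7; enthalpy 95.9; free energy (harmonic, 1 atm) 93.4; free energy (low modes after Grimme, 1 M) 93.5. Moving the standard state from 1 atm to 1 M leaves both free-energy barriers as they are: in each reaction one species goes in and one saddle point comes out. Apart from the standard state, the last step moves the first reaction's barrier by about +0.3 and the second's by about +0.1 kcal/mol: the low modes' treatment after Grimme.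

With the chain splitting off ethane set against the ring splitting off ethyne, counted as the first reaction's barrier less the second's, the gap is -4.4 kcal/mol in electronic energy and -4.3 kcal/mol in free energy (low modes after Grimme, 1 M): it has moved by no more than 1.0 kcal/mol. Next, for our two fragmentations, adding zero-point energy moves the first reaction's barrier by -5.7 and the second reaction's by -4.8 kcal/mol: the first reaction's step is the lower by 0.9 kcal/mol. Counting off the drawings, we find seven bonds to hydrogen in the nitro alcohol and five in the methyl isoxazole, and above 2,500 cm-1 the first reaction has seven modes in the reactant and six at the saddle point, the second five and five; in both the first count equals the number of bonds to hydrogen atoms; H4-O4, the one bond to hydrogen that breaks in the first reaction, stands beside one such mode that is missing at its saddle point; the second reaction has no bond to hydrogen that breaks and keeps every such mode. H4-O4 breaks on the way to ethane, and of the two zero-point steps the modes above 2,500 cm-1 give -5.6 in the first reaction and +0.4 kcal/mol in the second, 6.0 kcal/mol apart, the lower in the first reaction; all other modes together give -0.1 in the first and -5.2 kcal/mol in the second. One of our two molecules moves a hydrogen and the other leaves all of its hydrogens where they are: in this pair, as in 78 of 100 of its kind, the lower zero-point step is that of the reaction with a hydrogen among the atoms whose bonds form or break. The modes above 2,500 cm-1 are the stretches of the bonds to hydrogen; in the first reaction the one such bond that breaks has no stretch of that kind at the saddle point: it has become the motion over the barrier, which carries no zero-point energy: so the first reaction's barrier with zero-point energy falls. For the nitro alcohol giving ethane and the nitro aldehyde: among the 107 reactions from one molecule, where a hydrogen goes from oxygen to carbon, the zero-point step has a median of -4.3 and its first and last tenth at -5.5 and -3.0 kcal/mol: the first reaction's, -5.7 kcal/mol, lies below the first. And for the methyl isoxazole opening into nitrile oxide and ethyne, the second reaction's zero-point step, -4.8 kcal/mol, lies below the first tenth of the 206 reactions from one molecule with no hydrogen among the atoms whose bonds form or break, whose changing bonds close a ring of five: median -2.5, first and last tenth -4.4 and -0.4 kcal/mol.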